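On and next to the reacting atoms, as drawn in `CO[C:5](NC[CH3:9])=[O:7]>>CO[C@:5]1([OH:7])NC[CH2:9]1`: C5 is a carbonyl carbon, double-bonded to O7, and it also bears a methoxy group and a nitrogen. C9 is the terminal carbon of the ethyl group on that nitrogen, a methyl end, and H9 is one of its three hydrogens.

A class means here the same pattern of bonds that form, break or change their order, between the same elements; its members are steps of two public data sets, computed anew.

The reactant `[CH3:9]CN[C:5](=[O:7])OC` is a carbamate: methyl on the oxygen side, ethyl on the nitrogen, which also carries one hydrogen of its own. C5 has no hydrogen, and the chain from C5 to C9 runs through the nitrogen and a methylene carbon. C9 bears only its hydrogens and that methylene carbon. O7 bears nothing but C5.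

Reading the labels across the arrow, two bonds form and one breaks. C9-C5 forms, a new carbon-carbon bond joining the methyl end of the chain to the carbonyl carbon. C9-H9 breaks and O7-H9 forms, so H9 passes from carbon to oxygen in the same step. C5-O7 drops to a single bond. At the saddle point the reacting atoms C5, O7, H9 and C9 form a ring of four atoms. The methoxy group, the nitrogen with its hydrogen and the methylene carbon take no part in any bond change; each stays attached as drawn.

New in the product `CO[C@@:5]1([OH:7])[CH2:9]CN1` is a four-membered ring of C5, the nitrogen, the methylene carbon and C9. C5 is a saturated ring carbon bearing a methoxy group and a hydroxyl group, and C9 is a ring methylene.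

Geometries from B3LYP-D3(BJ)/def2-SVP; on them electronic energies in the gas phase, barriers from the minimum at the reactant end of the path.

95.2 kcal/mol at B3LYP/def2-SVP, 94.1 kcal/mol at B3LYP-D3(BJ)/def2-SVP: this step's barrier moves by -1.1 kcal/mol between the two.

In its class, 95 steps computed alike, the same change comes to -0.5 kcal/mol in the median and to between -1.4 kcal/mol and 0.0 kcal/mol in eight of ten: this step lies inside that span.

The class's median move, -0.5 kcal/mol, is small: what counts on a next step of this class computed alike is the allowance: the barrier at B3LYP/def2-SVP with the median added came within 0.9 kcal/mol of the barrier at B3LYP-D3(BJ)/def2-SVP in eight of ten or more of these steps.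

This step's own sum, 94.7 kcal/mol, misses its barrier at B3LYP-D3(BJ)/def2-SVP by 0.6 kcal/mol: within the allowance; without the median added the miss is 1.1 kcal/mol; this step is itself among the 95 steps counted.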